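What could the forecaster see, and what was hidden? It saw the two reactants, `[H]/[N:5]=[CH:1]/[CH:7](C)[CH:6]=O` and `C[OH:2]`, the product `C[O:2][CH:7](C)[CH:1]([NH2:5])[CH:6]=O`, and the list of bonds that change. It saw no geometry of the saddle point and no energy.

The drawn structures say this much. The formyl carbon C6 is bonded to C7 in the reactant and to C1 in the product. C7-C6 breaks and C1-C6 forms. The oxygen of the alcohol gives up its hydrogen: O2-H2 breaks, N5-H2 forms, and C7-O2 forms. In the product all of this sits in one molecule.

How high should the barrier be? The forecaster reasoned that the formyl group leaving C7 would make that carbon ready to take the oxygen, and that the methyl group on C7 would help. It reasoned that a nitrogen taking up the proton would pull while the oxygen pushes. The forecaster argued that the alcohol would nevertheless have to stretch its bond to hydrogen while the formyl group shifts between the carbon atoms, and that the bridging position of the formyl group would be costly. A high barrier was expected on those grounds.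

How long should the changing bonds be? The forecaster pictured the new carbon-carbon bond as partly made at the saddle point. It thought the proton would sit about equally between oxygen and nitrogen, with its bond to oxygen stretched but not given up. The forecaster concluded that the transition state would be central, since forming and breaking should have come about equally far.

The energies are electronic energies at B3LYP-D3/TZVP in the gas phase, each side as the set optimised it, each molecule on its own: the energies and the saddle point come from the RGD1 data set, which assigned the saddle point to this reaction with a trained classifier and reports no path followed from it at a DFT level. Ours are the bond orders (Wiberg, IAO basis) and the IAO charges, at B3LYP-D3(BJ)/def2-SVP on the set's geometries.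

What has to be known about the migrating carbon is its distance to both neighbours. The optimised saddle point has C1-C6 measuring 2.00 Å at the transition state and C7-C6 measuring 1.97 Å. On the new carbon-carbon distance: the forecast of 1.95 Å for C1-C6 is 0.05 Å shorter than the calculated value and counts as a hit.

Where is the proton? The geometry shows O2-H2 measuring 1.71 Å and N5-H2 measuring 1.06 Å. The forecast of 1.25 Å for O2-H2 is 0.46 Å shorter than the calculated value. The bond orders speak to the same atom: the bond order of O2-H2 at the transition state, 0.16, is smaller than that of C7-C6, 0.38, and at the transition state, O2-H2 and N5-H2 are about equally far along.

And the oxygen at C7? The calculation finds C7-O2 measuring 2.28 Å at the transition state, and the bond order of N5-H2 at the transition state, 0.73, is larger than that of C7-O2, 0.24.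

How far has each bond come in its share of the change? For the proton transfer, O2-H2 has made 84% of its change in bond order at the transition state, and N5-H2 has made 81% of its change in bond order. For the formyl shift, C7-C6 has made 60% of its change in bond order, and C1-C6 has made 34% of its change in bond order. For the oxygen, C7-O2 has made 25% of its change in bond order. Over all five, on average the several forming and breaking bonds stand at 57% of their change in bond order. As to the place of the saddle point between the two sides, the blind forecast that the transition state would be central holds: the transition state is central.

What remains is the energy. The two sides differ by a reaction energy of -14.7 kcal/mol. The back reaction meets a reverse barrier above the product that comes to 76.4 kcal/mol. In the forward direction the computed climb is a barrier of 61.7 kcal/mol above the separate reactants. For this height, the blind forecast of 44.0 kcal/mol for the barrier lies 17.7 kcal/mol under the calculated value.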